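`O=[C:4]1[CH2:6][CH:9]=[CH:5][C@H:2](C2CCCC2)[O:8]1>>O=[C:4]=[O:8].C1CCC(/[CH:2]=[CH:5]/[CH:9]=[CH2:6])C1`

`CC(=O)[C@H:2]1[CH:5]=[CH:9][CH2:6][C:4](=O)[O:8]1>>CC(=O)/[CH:2]=[CH:5]/[CH:9]=[CH2:6].O=[C:4]=[O:8]`

The two reactions shown share their class: either one, taken from left to right as drawn, is a retro-hetero-Diels-Alder loss of carbon dioxide from a 3,6-dihydro-2-pyranone to a diene.

Same in both the cyclopentyl member and the acetyl member: the left-hand side is one six-membered ring, running C4, C6, C9, C5, C2, O8 and closing from O8 back to C4. C4 is the carbonyl carbon, with its own exocyclic oxygen. C6 is a methylene, C9 and C5 share the ring's double bond, and C2 is a ring carbon carrying one hydrogen and one substituent. The right-hand side of each holds two molecules: carbon dioxide, built from C4, O8 and the exocyclic oxygen, and an open-chain diene running C2, C5, C9, C6. Gone on the right are the C6-C4 bond and the C2-O8 bond, so the ring is open. C9-C5 drops to a single bond. C6-C9, C5-C2 and O8-C4 each rise to a double bond. The one changed group is the substituent on C2: a cyclopentyl ring in the cyclopentyl member, an acetyl group in the acetyl member. On the left-hand side it is bonded directly to C2, one end of the broken C2-O8 bond. On the right-hand side it is still on C2, now the end of the diene opposite C6.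

Right-hand side less left-hand side, taken between the separate, relaxed molecules of the two sides: that is either member's reaction energy; the four reaction energies are electronic energies, computed for the gas phase; at neither level is a structure relaxed again: reactants and products stand as optimised at B3LYP-D3(BJ)/def2-SVP; a difference of 1.0 kcal/mol or less is too close to call; above that, the lower reaction energy is the more negative or less positive one.

For the reaction energy at B3LYP/def2-SVP the calculation returns -3.5 kcal/mol for the cyclopentyl member and -7.8 kcal/mol for the acetyl member; the difference comes to 4.3 kcal/mol, and the lower value belongs to the acetyl member.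

The cyclopentyl member's reaction energy at B3LYP-D3(BJ)/def2-SVP amounts to 3.7 kcal/mol, the acetyl member's to -2.4 kcal/mol: a difference of 6.1 kcal/mol, and the acetyl member lies lower.

Run the acetyl member's reaction forwards and the cyclopentyl member's backwards, on paper: the energy of that exchange is the acetyl member's reaction energy less the cyclopentyl member's.

The step from B3LYP/def2-SVP to B3LYP-D3(BJ)/def2-SVP changes the reaction energy of the cyclopentyl member by +7.2 kcal/mol and that of the acetyl member by +5.4 kcal/mol; the difference was -4.3 kcal/mol and becomes -6.1 kcal/mol: a change of 1.8 kcal/mol.

In this class, where 387 pairs of 306 reactions are counted, a pair's difference changes by a median of 0.4 kcal/mol, against 4.5 kcal/mol for a reaction energy alone, both as sizes; in eight pairs out of ten the change is 0.9 kcal/mol or less; of 276 pairs with a lower member at B3LYP/def2-SVP, that member is still the lower at B3LYP-D3(BJ)/def2-SVP in 258, the other one in none, and the call is too close in 18; this pair is part of that count.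

Looking ahead to the next pair of this class, estimate the difference at B3LYP-D3(BJ)/def2-SVP by the one at B3LYP/def2-SVP; eight times out of ten the two lie within 0.9 kcal/mol; the lower member stays the lower in 258 of 276 pairs that can be ranked; for a single reaction energy the median shift is 4.5 kcal/mol, two times the difference's 0.4 kcal/mol or more; the accuracy of either level is not what these counts test.

For this pair the rule is off by 1.8 kcal/mol, a miss outside the 0.9 kcal/mol that covers eight pairs in ten; the acetyl member stays the lower member, at B3LYP/def2-SVP and at B3LYP-D3(BJ)/def2-SVP.

How often such an estimate holds was counted on some computed cases of the class; for further cases it may hold less often.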